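In `COC(=O)[C@@H:9]([CH3:5])[O:2][C:3](SC)=[S:7]` the carbon C9 bears three groups besides its own hydrogen: a methyl ester group, the methyl carbon C5 with its hydrogen H5, and the oxygen O2. O2 is bonded to C3, and C3 in turn carries a methylthio group and the doubly bonded sulfur S7. Counting along H5, C5, C9, O2, C3 and S7 gives six atoms, so the thione sulfur can reach a methyl hydrogen through a ring of six atoms at the transition state, where the calculation finds the methyl ester's carbonyl group s-cis to the forming C5-C9 double bond. The products `[CH2:5]=[CH:9]C(=O)OC` and `CS[C:3](=[O:2])[SH:7]` tell which bonds must change. H5-S7 forms. H5-C5 breaks and C9-O2 breaks. C5-C9 rises to a double bond, O2-C3 rises to a double bond, and C3-S7 drops to a single bond. The alkene that leaves keeps the ester group on C9, and the sulfur fragment keeps the methylthio group on C3. How high does this saddle point lie, and from which minimum is the height counted? How does the number depend on the level at which the energy is evaluated? A convention comes ahead of any value: energies are given in electronic energy at ωB97M-V/def2-TZVP//B3LYP-D3(BJ)/def2-SVP in the gas phase, unless something else is named, and a barrier is counted from the reactant at its lowest located minimum. With that convention the computed result is a 45.6 kcal/mol barrier in electronic energy above the reactant at its lowest located minimum at ωB97M-V/def2-TZVP//B3LYP-D3(BJ)/def2-SVP in the gas phase. The reaction path traced back from the saddle point ends in a minimum of its own, and counting from that starting point gives a 43.1 kcal/mol barrier in electronic energy above the minimum at the reactant end of the path at ωB97M-V/def2-TZVP//B3LYP-D3(BJ)/def2-SVP in the gas phase. Next comes the level of theory, with the structures kept fixed: on the geometries optimised at B3LYP-D3(BJ)/def2-SVP, the saddle point's and those of the minima on both sides, the barrier in electronic energy above the reactant at its lowest located minimum in the gas phase comes to 37.9 kcal/mol at B3LYP-D3(BJ)/def2-SVP, 47.4 kcal/mol at M06-2X/def2-TZVP, 40.1 kcal/mol at PBE0-D3(BJ)/def2-TZVP, 42.7 kcal/mol at ωB97X-D/6-311+G(d,p) and 45.6 kcal/mol at ωB97M-V/def2-TZVP. The shifts are taken against the level of the geometry. Set against B3LYP-D3(BJ)/def2-SVP, PBE0-D3(BJ)/def2-TZVP//B3LYP-D3(BJ)/def2-SVP raises the barrier, counted from the reactant at its lowest located minimum, by 2.2 kcal/mol, both in electronic energy in the gas phase. Set against B3LYP-D3(BJ)/def2-SVP, ωB97X-D/6-311+G(d,p)//B3LYP-D3(BJ)/def2-SVP raises the barrier, counted from the reactant at its lowest located minimum, by 4.8 kcal/mol, both in electronic energy in the gas phase. Set against B3LYP-D3(BJ)/def2-SVP, M06-2X/def2-TZVP//B3LYP-D3(BJ)/def2-SVP raises the barrier, counted from the reactant at its lowest located minimum, by 9.5 kcal/mol, both in electronic energy in the gas phase.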